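What is the barrier of the step `C/[N:4]=[N+:5](\C)[N-:9]C(=O)C(F)(F)F.C/[CH:2]=[CH:6]/CC#N>>C[N:4]1[N:5](C)[N:9](C(=O)C(F)(F)F)[C@H:6](CC#N)[C@H:2]1C`, and what value does it take in each kind of energy? Two bonds have to be made: N4-C2 forms and N9-C6 forms. N4-N5 drops to a single bond, C2-C6 drops to a single bond, and no bond breaks. In the azimine, N4 and N5 each carry a methyl group and N9 carries the trifluoroacetyl group. In the alkene, C2 carries a methyl group and C6 carries the cyanomethyl group. The ring of the product has five atoms: N4, N5, N9, C6 and C2. The formal charges on N5 and N9 are gone in the product.

As drawn, from left to right, this step is a 1,3-dipolar cycloaddition of an azimine to an alkene.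

How high does the saddle point lie above the separated molecules in bare electronic energy? Which way do zero-point energy, enthalpy, free energy, the treatment of low modes and the standard state each move that figure?

Throughout, energies are given in electronic energy at ωB97M-V/def2-TZVP//B3LYP-D3(BJ)/def2-SVP in the gas phase, unless something else is named, and a barrier is counted from the separated molecules. The starting figure for this exo transition state is a barrier in electronic energy above the separated molecules at ωB97M-V/def2-TZVP//B3LYP-D3(BJ)/def2-SVP in the gas phase that comes to 9.0 kcal/mol.

Zero-point energy is the vibrational energy that a molecule retains even in its lowest vibrational state. With this term included, the step has a barrier in electronic energy with zero-point energy above the separated molecules at ωB97M-V/def2-TZVP//B3LYP-D3(BJ)/def2-SVP in the gas phase that comes to 10.6 kcal/mol. Going from electronic energy to electronic energy with zero-point energy at B3LYP-D3(BJ)/def2-SVP in the gas phase raises the barrier, counted from the separated molecules, by 1.6 kcal/mol.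

Enthalpy is the next kind, with a barrier in enthalpy above the separated molecules at ωB97M-V/def2-TZVP//B3LYP-D3(BJ)/def2-SVP in the gas phase that comes to 9.8 kcal/mol. Going from electronic energy to enthalpy at B3LYP-D3(BJ)/def2-SVP in the gas phase moves the barrier, counted from the separated molecules, by 0.8 kcal/mol, which counts as about the same.

Free energy comes next, and here the calculation reaches a barrier in free energy (harmonic, 1 atm) above the separated molecules at ωB97M-V/def2-TZVP//B3LYP-D3(BJ)/def2-SVP in the gas phase that comes to 25.2 kcal/mol. Going from electronic energy to free energy (harmonic, 1 atm) at B3LYP-D3(BJ)/def2-SVP in the gas phase raises the barrier, counted from the separated molecules, by 16.2 kcal/mol.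

The treatment of low modes is the next choice: the step has a barrier in free energy (low modes after Grimme, 1 atm) above the separated molecules at ωB97M-V/def2-TZVP//B3LYP-D3(BJ)/def2-SVP in the gas phase that comes to 25.7 kcal/mol, and going from electronic energy to free energy (low modes after Grimme, 1 atm) at B3LYP-D3(BJ)/def2-SVP in the gas phase raises the barrier, counted from the separated molecules, by 16.7 kcal/mol.

What remains is the standard state. With the harmonic treatment the step shows a barrier in free energy (harmonic, 1 M) above the separated molecules at ωB97M-V/def2-TZVP//B3LYP-D3(BJ)/def2-SVP in the gas phase that comes to 23.3 kcal/mol, and going from electronic energy to free energy (harmonic, 1 M) at B3LYP-D3(BJ)/def2-SVP in the gas phase raises the barrier, counted from the separated molecules, by 14.3 kcal/mol. With the low modes treated as before, the step shows a barrier in free energy (low modes after Grimme, 1 M) above the separated molecules at ωB97M-V/def2-TZVP//B3LYP-D3(BJ)/def2-SVP in the gas phase that comes to 23.8 kcal/mol, and going from electronic energy to free energy (low modes after Grimme, 1 M) at B3LYP-D3(BJ)/def2-SVP in the gas phase raises the barrier, counted from the separated molecules, by 14.8 kcal/mol.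

Where does the step lead? The step has a reaction energy of -34.9 kcal/mol in electronic energy between the minima at the two ends of the path at ωB97M-V/def2-TZVP//B3LYP-D3(BJ)/def2-SVP in the gas phase. The step also has a reaction energy of -30.1 kcal/mol in electronic energy between the minima at the two ends of the path at B3LYP-D3(BJ)/def2-SVP in the gas phase.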